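What can be read off the drawings before any energy is asked for? The five-membered ring `Cl[C:7]1=[CH:6]C[CH:8]=[CH:1]1` holds two double bonds and carries a chlorine on C7, an inner carbon of the diene; the ends C6 and C8 each bear a hydrogen and are tied to each other through a methylene group. The alkyne `N#C[C:5]#[C:2]C#N` has a cyano group on C5 and another on C2. In the product `N#C[C:5]1=[C:2](C#N)[C@H:8]2C[C@@H:6]1[C:7](Cl)=[CH:1]2` two bonds are new, C6-C5 and C8-C2. The reacting atoms make a ring of six atoms at the transition state.

How high should such a step lie? The forecaster reasoned that the ring already keeps the diene in the shape needed for the addition, so that no price for turning it would be due. It thought that the two cyano groups pull electron density from the triple bond and should bring the barrier down. The chlorine was expected to disturb the diene only mildly through induction. For the reaction energy the forecaster argued that two new sigma bonds should outweigh the pi bonds given up, and that the bicyclic frame would take back a part of this gain. It reasoned that the cyano groups would add some driving force by conjugation with the new ring double bond.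

Before a number can mean anything, its convention has to be known: barriers are counted from the separated molecules; unless something else is named they are given in electronic energy, in the gas phase, at ωB97M-V/def2-TZVP//B3LYP-D3(BJ)/def2-SVP. With that fixed, the saddle point stands at an 11.4 kcal/mol barrier in electronic energy above the separated molecules at ωB97M-V/def2-TZVP//B3LYP-D3(BJ)/def2-SVP in the gas phase. The blind forecast of 10.0 kcal/mol for the barrier in electronic energy above the separated molecules at ωB97M-V/def2-TZVP//B3LYP-D3(BJ)/def2-SVP in the gas phase was 1.4 kcal/mol too low, which counts as a hit. On the energy of the whole step, the blind forecast of -38.0 kcal/mol for the reaction energy in electronic energy between the separate, relaxed molecules of the two sides at ωB97M-V/def2-TZVP//B3LYP-D3(BJ)/def2-SVP in the gas phase was 5.7 kcal/mol too high.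

From where else can one count? The two partners form a complex on the way in, and from there the calculation finds a 16.2 kcal/mol barrier in electronic energy above the complex of the two partners at ωB97M-V/def2-TZVP//B3LYP-D3(BJ)/def2-SVP in the gas phase. How far apart do the two zeros lie at the level of the geometry itself? There, counted from the complex of the two partners the barrier in electronic energy at B3LYP-D3(BJ)/def2-SVP in the gas phase is 6.8 kcal/mol higher than counted from the separated molecules. One caution: in a basis of this size each partner borrows the other's basis functions once the two are close, which lowers the complex and the transition state by a few kcal/mol against the separated molecules (basis-set superposition).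

What does the choice of level do on the same geometries? Side by side, the barrier in electronic energy above the separated molecules in the gas phase, always with the saddle point and the minima on both sides as optimised at B3LYP-D3(BJ)/def2-SVP, comes to 7.2 kcal/mol at B3LYP-D3(BJ)/def2-SVP, 9.6 kcal/mol at M06-2X/6-31G(d), 6.2 kcal/mol at PBE0-D3(BJ)/def2-TZVP, 13.5 kcal/mol at ωB97X-D/def2-TZVP and 11.4 kcal/mol at ωB97M-V/def2-TZVP. Against the geometry's own level, in electronic energy in the gas phase, the change from B3LYP-D3(BJ)/def2-SVP to M06-2X/6-31G(d)//B3LYP-D3(BJ)/def2-SVP raises the barrier, counted from the separated molecules, by 2.4 kcal/mol. Likewise, in electronic energy in the gas phase, the change from B3LYP-D3(BJ)/def2-SVP to ωB97X-D/def2-TZVP//B3LYP-D3(BJ)/def2-SVP raises the barrier, counted from the separated molecules, by 6.3 kcal/mol.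

What does a surrounding medium change? For the one model of acetonitrile, going from the gas phase to a conductor-like polarizable continuum model of acetonitrile at B3LYP-D3(BJ)/def2-SVP, in electronic energy, lowers the barrier, counted from the separated molecules, by 2.9 kcal/mol. For the other, going from the gas phase to the SMD (solvation model based on density) continuum model of acetonitrile at B3LYP-D3(BJ)/def2-SVP, in electronic energy, lowers the barrier, counted from the separated molecules, by 2.3 kcal/mol. Turning to toluene, going from the gas phase to a conductor-like polarizable continuum model of toluene at B3LYP-D3(BJ)/def2-SVP, in electronic energy, lowers the barrier, counted from the separated molecules, by 1.5 kcal/mol. Finally, going from the gas phase to the SMD (solvation model based on density) continuum model of toluene at B3LYP-D3(BJ)/def2-SVP, in electronic energy, moves the barrier, counted from the separated molecules, by 0.2 kcal/mol, which counts as about the same.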